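For `C/[N:1]=[CH:4]\N.C[N:2](C)[CH3:5]>>C[N:1]([CH:4](N)[N:2](C)C)[CH3:5]`, which bonds have to be made and broken, and how does the barrier of this step stand within its class?

Let us start with the bonds. Two bonds form, N2-C4 and C5-N1. One bond breaks, C5-N2. C4-N1 drops to a single bond. By its class are meant the steps of two public data sets, computed anew, that share its pattern of bonds formed, broken and changed in order between the same elements.

Now take the two molecules in turn. The first, `C/[N:1]=[CH:4]\N`, is a formamidine. Its central carbon, C4, carries one hydrogen and an amino group and is double-bonded to N1. Besides C4, N1 bears one methyl group and no hydrogen.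

The second molecule, `C[N:2](C)[CH3:5]`, is trimethylamine. N2 carries three methyl groups and no hydrogen, and the carbon of one of these methyl groups is labelled C5. The other two methyl groups stay on N2 throughout. Neither molecule has a formal charge as drawn.

Four atoms take part in the changes: N1, C4, N2 and C5. At the saddle point, these reacting atoms form a ring of four atoms. C5 keeps its three hydrogens: this methyl group is bonded to N2 in the reactant and to N1 in the product. The amino group on C4 keeps both of its hydrogens and the hydrogen on C4 stays in place, and no bond to hydrogen changes in this step.

In the product, `C[N:1]([CH:4](N)[N:2](C)C)[CH3:5]`, C4 bears four single bonds: to its hydrogen, to the amino group, to N1 and to N2. N1 and N2 each bear two methyl groups, and neither carries a formal charge.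

Both barriers are electronic energies in the gas phase, counted from the separated molecules, on geometries from B3LYP-D3(BJ)/def2-SVP. This step's barrier is 81.3 kcal/mol at B3LYP/def2-SVP and 73.5 kcal/mol at B3LYP-D3(BJ)/def2-SVP: it moves by -7.8 kcal/mol. The 106 steps of its class computed alike show -6.7 kcal/mol in the median for that change, eight of ten between -8.1 kcal/mol and -5.1 kcal/mol: this step lies inside that span. For a next step of this class computed alike: add the class's median to the barrier at B3LYP/def2-SVP and allow for 1.6 kcal/mol: in eight of ten or more of these steps the sum lay that near the barrier at B3LYP-D3(BJ)/def2-SVP. On this step itself 81.3 kcal/mol with the median added gives 74.6 kcal/mol, 1.1 kcal/mol from the 73.5 kcal/mol at B3LYP-D3(BJ)/def2-SVP: within that allowance; with nothing added the two barriers lie 7.8 kcal/mol apart; this step is one of the 106 steps counted.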